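How high is the barrier for `C/[C:8](c1ccccc1Cl)=[S+:9]\[O-:1].FC(F)(F)[C:4]#[CH:7]>>C[C@@:8]1(c2ccccc2Cl)[S:9][O:1][CH:7]=[C:4]1C(F)(F)F`, and what does the transition state look like there?

The forecaster reasoned at first sight of the structures that the sulfine would be only a moderately reactive dipole. Let us set that thought aside for a moment and read the drawing slowly. The step drawn here, read from left to right, is a 1,3-dipolar cycloaddition of a sulfine (a thiocarbonyl oxide) to an alkyne. Partner A is `C/[C:8](=[S+:9]\[O-:1])c1ccccc1Cl`, which bears O1, C8 and S9, and partner B is `[CH:7]#[C:4]C(F)(F)F`, which bears C4 and C7.

Look at partner A. C8 carries a methyl group and an ortho-chlorophenyl ring, and it is double-bonded to S9. S9 bears a formal positive charge. O1 is joined to S9 by a single bond and bears a formal negative charge. Now look at partner B. C4 carries the trifluoromethyl group and is triple-bonded to C7, the terminal carbon with its one hydrogen.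

Read across the arrow and two bonds form: C8-C4 and O1-C7. C4-C7 drops to a double bond, and C8-S9 drops to a single bond. The formal charges on S9 and O1 are gone in the drawn product. The result is a five-membered ring of three carbons, a sulfur and an oxygen. Walk round it from C8: S9, O1, C7, C4, and back to C8. Keep these labels in mind, because every number below refers to them.

Back to the forecaster's reasoning, then. It reasoned that the alkyne would be electron-poor, with the orbital match acceptable but not strong. In the forecaster's view the loss of alkyne linearity should add cost. The forecaster thought the approach of C4 to the substituted C8 would be costly as well. From these costs the forecaster judged how high the barrier above the complex of the two partners should be. The forecaster expected the carbon-carbon bond to be still long at the transition state. It guessed a length for O1-C7 as well. It expected the transition state to be central, midway along the path.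

Now we can open the calculation and take these items one at a time. Every energy needs a reference point: barriers are counted from the complex of the two partners; unless something else is named they are given in electronic energy, in the gas phase, at PBE0-D3(BJ)/def2-TZVP//B3LYP-D3(BJ)/def2-SVP. The separated molecules face a barrier in electronic energy above the separated molecules at B3LYP-D3(BJ)/def2-SVP in the gas phase that comes to 8.2 kcal/mol. Starting from the complex, the calculation gives a barrier in electronic energy above the complex of the two partners at PBE0-D3(BJ)/def2-TZVP//B3LYP-D3(BJ)/def2-SVP in the gas phase that comes to 22.5 kcal/mol. The blind forecast of 20.0 kcal/mol for the barrier in electronic energy above the complex of the two partners at PBE0-D3(BJ)/def2-TZVP//B3LYP-D3(BJ)/def2-SVP in the gas phase came out 2.5 kcal/mol too low.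

Let us take the cost of that climb apart, one partner at a time. Partner A needs 13.3 kcal/mol of electronic energy to distort partner A into its transition-state shape at B3LYP-D3(BJ)/def2-SVP in the gas phase. Partner B needs 12.2 kcal/mol of electronic energy to distort partner B into its transition-state shape at B3LYP-D3(BJ)/def2-SVP in the gas phase. Against those costs stands an electronic interaction energy of -17.4 kcal/mol between the two distorted partners at the transition state at B3LYP-D3(BJ)/def2-SVP in the gas phase. The end of the path brings a reaction energy of -49.4 kcal/mol in electronic energy between the minima at the two ends of the path at PBE0-D3(BJ)/def2-TZVP//B3LYP-D3(BJ)/def2-SVP in the gas phase.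

Now the frontier orbitals, again partner by partner. Partner A has the HOMO of partner A at -6.2 eV at B3LYP-D3(BJ)/def2-SVP and the LUMO of partner A at -2.5 eV at B3LYP-D3(BJ)/def2-SVP. Partner B has the HOMO of partner B at -8.9 eV at B3LYP-D3(BJ)/def2-SVP and the LUMO of partner B at -0.3 eV at B3LYP-D3(BJ)/def2-SVP. Pairing them across the two molecules, the gap from the HOMO of partner A to the LUMO of partner B at B3LYP-D3(BJ)/def2-SVP, 5.9 eV, is smaller than the gap from the HOMO of partner B to the LUMO of partner A at B3LYP-D3(BJ)/def2-SVP, 6.4 eV.

Next come the two new bonds, one at a time. The finished ring has C8-C4 at 1.53 Å at the product end of the path, and the saddle point has C8-C4 at 2.39 Å at the transition state. The forecast of 2.45 Å for C8-C4 came out 0.06 Å too long, which counts as a hit. For the other new bond, the ring holds O1-C7 at 1.34 Å at the product end of the path, and the saddle point has O1-C7 at 1.99 Å at the transition state. The forecast of 2.05 Å for O1-C7 came out 0.06 Å too long, which counts as a hit.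

Bond orders need a convention of their own: charges are IAO charges and bond orders are Wiberg bond orders in the IAO basis, at B3LYP-D3(BJ)/def2-SVP. The two new bonds stand at a C8-C4 bond order of 0.25 at the transition state and an O1-C7 bond order of 0.38. The bonds already present in the partners show a C8-S9 bond order of 1.30, a C4-C7 bond order of 2.45 and an S9-O1 bond order of 1.12. Counted as progress, C8-C4 has made 25% of its change in bond order, and O1-C7 has made 33% of its change in bond order. The two forming bonds have made 29% of their change in bond order on average, with a synchronicity of 0.88 at the transition state. That brings us to the place of the saddle point along the path: the blind forecast that the transition state would be central does not hold: this is an early transition state.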